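The forecaster thought of the trifluoromethyl group before anything else. The reaction as drawn is `FC(F)(F)/[CH:6]=[CH:8]/[CH:3]=[CH2:7].Fc1ccc(C[CH:1]=[O:9])cc1>>Fc1ccc(C[C@@H:1]2[CH2:7][CH:3]=[CH:8][C@@H:6](C(F)(F)F)[O:9]2)cc1`. The step drawn here, read from left to right, is a hetero-Diels-Alder reaction of a diene with a heterodienophile. Of the two molecules, partner A is `[CH2:7]=[CH:3]/[CH:8]=[CH:6]/C(F)(F)F`, which bears C3, C6, C7 and C8, and partner B is `[O:9]=[CH:1]Cc1ccc(F)cc1`, which bears C1 and O9.

What do the drawn structures settle? Two bonds form, C7-C1 and C6-O9. C1-O9 drops to a single bond, C7-C3 and C8-C6 drop to single bonds, and C3-C8 rises to a double bond. The product is a six-membered ring that runs through O9, C1, C7, C3, C8 and C6. The trifluoromethyl group stays on C6, and the fluorinated benzyl group stays on C1.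

How hard should the step be? The forecaster reasoned that the trifluoromethyl group would leave the diene a poor nucleophile. It judged that the aldehyde would be a weak dienophile with no Lewis acid and no electron-withdrawing group on its carbon. The forecaster argued that the pairing would be poorly matched, and that entropy loss would add to the climb in free energy.

What should the two new bonds look like at the saddle point? The forecaster reasoned that C7 would be the more nucleophilic diene end at its distance from the trifluoromethyl group. It thought that C1 would be the electrophilic site, and that oxygen attaching at C6 would be the less favourable event. The forecaster expected C7-C1 to be the shorter of the two and C6-O9 the longer.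

Where should the saddle point stand along the path? The forecaster reasoned that bonds this extended would keep a cycloaddition roughly central.

The height of the climb comes next. Here the level is ωB97M-V/def2-TZVP//B3LYP-D3(BJ)/def2-SVP in the gas phase, energies are told in free energy (harmonic, 1 atm) and a barrier is measured from the separated molecules, save where something else is named. The saddle point has a barrier that comes to 18.8 kcal/mol in electronic energy above the separated molecules at B3LYP-D3(BJ)/def2-SVP in the gas phase. Turning to free energy, keeping the structures of the saddle point and of the minima on both sides as B3LYP-D3(BJ)/def2-SVP gave them, the barrier in free energy (harmonic, 1 atm) above the separated molecules in the gas phase is 35.7 kcal/mol at B3LYP-D3(BJ)/def2-SVP, 33.8 kcal/mol at PBE0-D3(BJ)/def2-SVP, 38.5 kcal/mol at PBE0-D3(BJ)/def2-TZVP, 39.1 kcal/mol at ωB97X-D/def2-SVP and 42.6 kcal/mol at ωB97M-V/def2-TZVP. The blind forecast of 33.0 kcal/mol for the barrier in free energy (harmonic, 1 atm) above the separated molecules at ωB97M-V/def2-TZVP//B3LYP-D3(BJ)/def2-SVP in the gas phase turned out 9.6 kcal/mol too low.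

What is the balance of the whole step? The two sides stand apart by a reaction energy that comes to -9.1 kcal/mol in free energy (harmonic, 1 atm) between the separate, relaxed molecules of the two sides at ωB97M-V/def2-TZVP//B3LYP-D3(BJ)/def2-SVP in the gas phase.

What does a surrounding medium do to the climb? Going from the gas phase to the SMD (solvation model based on density) continuum model of acetonitrile at B3LYP-D3(BJ)/def2-SVP, in electronic energy, raises the barrier, counted from the separated molecules, by 2.1 kcal/mol. For the other solvent, going from the gas phase to the SMD (solvation model based on density) continuum model of toluene at B3LYP-D3(BJ)/def2-SVP, in electronic energy, raises the barrier, counted from the separated molecules, by 1.9 kcal/mol.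

What does it cost to bring the two partners into the shapes they have at the saddle point? The electronic distortion energy of partner B at B3LYP-D3(BJ)/def2-SVP in the gas phase, 14.9 kcal/mol, is smaller than that of partner A, 27.8 kcal/mol. Set against that cost stands an electronic interaction energy of -23.8 kcal/mol between the two distorted partners at the transition state at B3LYP-D3(BJ)/def2-SVP in the gas phase.

How do the frontier orbitals of the partners line up? Partner A has the HOMO of partner A at -7.2 eV at B3LYP-D3(BJ)/def2-SVP and the LUMO of partner A at -1.8 eV at B3LYP-D3(BJ)/def2-SVP. Partner B has the HOMO of partner B at -6.7 eV at B3LYP-D3(BJ)/def2-SVP and the LUMO of partner B at -0.9 eV at B3LYP-D3(BJ)/def2-SVP. The gap from the HOMO of partner A to the LUMO of partner B at B3LYP-D3(BJ)/def2-SVP, 6.3 eV, is larger than the gap from the HOMO of partner B to the LUMO of partner A at B3LYP-D3(BJ)/def2-SVP, 4.9 eV.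

Which way does charge go between the partners? By bond order is meant the Wiberg bond order in the IAO basis, by charge the IAO charge, at B3LYP-D3(BJ)/def2-SVP. Partner A has given up 0.17 e of charge at the transition state, and partner B has taken up 0.17 e of charge at the transition state. The carbonyl carbon goes from a charge of 0.27 e on C1 at the reactant end of the path to a charge of 0.16 e on C1 at the transition state. The diene end that meets oxygen goes from a charge of -0.17 e on C6 at the reactant end of the path to a charge of -0.04 e on C6 at the transition state.

Now the geometry of the new bonds. The optimised structure has C7-C1 at 2.05 Å, and the path ends with C7-C1 at 1.53 Å at the product end of the path. The blind forecast of 2.12 Å for C7-C1 at the transition state turned out 0.07 Å too long, which counts as a hit.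

The other new bond shows C6-O9 at 2.01 Å, and its end point is C6-O9 at 1.40 Å at the product end of the path. The blind forecast of 2.30 Å for C6-O9 at the transition state turned out 0.29 Å too long.

How far have the bonds come at the saddle point? The path runs in one stage. In the old framework the calculation has C3-C8 with a bond order of 1.42 at the transition state, C7-C3 with a bond order of 1.42 and C8-C6 with a bond order of 1.44. The carbonyl link stands with C1-O9 with a bond order of 1.43. For the new bonds, the bond order of C7-C1 at the transition state, 0.47, is larger than that of C6-O9, 0.36. C7-C1 has covered 47% of the way to its product bond order at the transition state, and C6-O9 has covered 37% of the way to its product bond order. On average the two forming bonds stand at 42% of their change in bond order. The blind forecast that the transition state would be central holds: the saddle point is central.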